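Student: What happens when these two molecules meet, and how hard is it: `C[C-:2](C)[N+:8]#[CH:9].CCN(C)[C:1]#[N:7]>>CCN(C)[C:1]1=[N:7][C:2](C)(C)[N:8]=[CH:9]1`?

Tutor: Begin with what stands on the reacting atoms. Partner A is `[CH:9]#[N+:8][C-:2](C)C`, which bears C2, N8 and C9, and partner B is `CCN(C)[C:1]#[N:7]`, which bears C1 and N7. In partner A, C2 carries two methyl groups and a formal negative charge. It is bonded to N8, which carries a formal positive charge, and N8 is triply bonded to C9, which bears one hydrogen. In partner B, C1 carries a nitrogen with a methyl and an ethyl group on it, and C1 is triply bonded to N7.

The step drawn here, read from left to right, is a 1,3-dipolar cycloaddition of a nitrile ylide to a cyano group.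

Now read across the arrow. The new bonds are C9-C1 and C2-N7. No bond breaks as drawn. C1-N7 and N8-C9 are each triple on the left and double on the right. The product is a five-membered ring.

That leaves several questions open. Is there an intermediate on the way? How long are the new bonds at the saddle point, and how far has each come? Which partner gives electrons? How high is the climb, and where does the step end?

Take the path itself. The path has a single stage. The saddle point has a single imaginary frequency of 307i cm-1. Its geometry has C9-C1 at 2.34 Å and C2-N7 at 2.37 Å at the transition state. For comparison, the path ends with a C9-C1 distance of 1.50 Å at the product end of the path and a C2-N7 distance of 1.46 Å.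

How far has each bond come? The bond orders are of Wiberg's kind, in the IAO basis and the charges are IAO charges, at B3LYP-D3(BJ)/def2-SVP. The bond order of C9-C1 at the transition state, 0.24, is larger than that of C2-N7, 0.16. Within the partners, the same structure has a bond order of 2.48 for C1-N7 at the transition state and a bond order of 1.50 for N8-C2. In terms of progress, C9-C1 has made 23% of its change in bond order, and C2-N7 has made 17% of its change in bond order. The two forming bonds have made 20% of their change in bond order on average, and the transition state is early.

Next, the flow of electrons. Two pairings of frontier orbitals are open, one in each direction. The gap from the HOMO of partner B to the LUMO of partner A at B3LYP-D3(BJ)/def2-SVP, 6.5 eV, is larger than the gap from the HOMO of partner A to the LUMO of partner B at B3LYP-D3(BJ)/def2-SVP, 6.2 eV. The atoms tell their part as well. C2 holds 0.09 e on C2 at the reactant end of the path and then 0.20 e on C2 at the transition state. N7 holds -0.34 e on N7 at the reactant end of the path and then -0.42 e on N7 at the transition state.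

Last comes the energy. Energies are given in electronic energy with zero-point energy at ωB97M-V/def2-TZVP//B3LYP-D3(BJ)/def2-SVP in the gas phase and a barrier is counted from the complex of the two partners, unless something else is named. The calculation gives an 11.0 kcal/mol barrier in electronic energy with zero-point energy above the complex of the two partners at ωB97M-V/def2-TZVP//B3LYP-D3(BJ)/def2-SVP in the gas phase. The step ends with a reaction energy that comes to -60.6 kcal/mol in electronic energy with zero-point energy between the minima at the two ends of the path at ωB97M-V/def2-TZVP//B3LYP-D3(BJ)/def2-SVP in the gas phase.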